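A: How high is the barrier of this step: `FC(F)(F)c1cc2c(cc1)[C@@](c1cc(Cl)c(N)[c:8]c1OC[CH:6]=[CH2:7])(O)C(N2)=O>>[c:8]12c(c(cc([C@]3(O)C(Nc4cc(C(F)(F)F)ccc34)=O)c2OC[CH:6][CH2:7]1)Cl)N`?

B: Begin with the drawing. What kind of step is it?

A: In kind, the step is a six-membered ring closure by an aryl radical on an allyl group.

B: Which bonds change?

A: One bond forms, C7-C8, and C7-C6 drops to a single bond.

B: What sits around those atoms?

A: C8 is the ring carbon that carries the radical. It lies between the carbon bearing the amino group and the carbon bearing the allyl oxygen. C7 is the terminal methylene of the allyl group, and C6 is its neighbour, with one hydrogen. In the product C6 holds the unpaired electron, and the new ring contains the oxygen, C6, C7 and C8.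

B: How close are C7 and C8 at the transition state?

A: For the new bond the computation yields a C7-C8 separation of 2.33 Å in the transition structure, against a C7-C8 distance of 1.51 Å at the product end.

B: And what happens to the double bond, C7-C6?

A: Across the three structures we have a C7-C6 length of 1.32 Å in the path's first minimum, a C7-C6 distance of 1.34 Å in the transition state and a C7-C6 distance of 1.48 Å at the path's product end.

B: Now the height. What kind of energy are we reading?

A: One convention: the measure is gas-phase electronic energy, from the reactant-side minimum. Both energies and geometries were taken from a neural network potential named OrbMol v2.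

B: So how high is it?

A: This closure has a barrier that comes to 4.4 kcal/mol. The barrier comes from a single starting conformer.

B: And where does the step finish?

A: The ring closure carries a reaction energy of -41.2 kcal/mol between the two end minima. The potential imitates ωB97M-V in def2-TZVPD.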